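`COC(OC)O[C:8](=[O:1])[N:2](C)[SiH3:7]`

The silyl group, Si7, sits on N2, and that nitrogen also carries a methyl group. N2 is bonded to the carbonyl carbon C8, whose oxygen O1 lies next door to the reacting centre. C8 also holds a third group, an oxygen leading to a carbon with two methoxy groups. Drawn out, the step is `COC(OC)O[C:8](=[O:1])[N:2](C)[SiH3:7]>>COC(OC)O/[C:8]([O:1][SiH3:7])=[N:2]\C`.

As drawn, from left to right, this step is a 1,3-shift of a silyl group from nitrogen to oxygen.

Si7-O1 forms and Si7-N2 breaks. C8-O1 drops to a single bond, and N2-C8 rises to a double bond.

The forecaster reasoned that silicon readily expands its coordination, which should make this shift easier than one of a carbon group. It expected a squeezed nitrogen-silicon-oxygen angle at the saddle point to work against that, and it thought the carbonyl would be forced out of conjugation there. It expected a barrier above a simple conformational change and under bond homolysis. For the product, the forecaster reasoned that silicon binds oxygen more strongly than nitrogen, which should favour the product. It thought the donation of the nitrogen lone pair into the carbonyl would be given up on the way there. The forecaster concluded that the two effects would nearly cancel, and that the product would end on the downhill side.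

For this step, here the level is ωB97M-V/def2-TZVP//B3LYP-D3(BJ)/def2-SVP in the gas phase, energies are told in electronic energy and a barrier is measured from the minimum at the reactant end of the path, save where something else is named. The climb to the saddle point comes to a 17.1 kcal/mol barrier in electronic energy above the minimum at the reactant end of the path at ωB97M-V/def2-TZVP//B3LYP-D3(BJ)/def2-SVP in the gas phase. The blind forecast of 24.0 kcal/mol for the barrier in electronic energy above the minimum at the reactant end of the path at ωB97M-V/def2-TZVP//B3LYP-D3(BJ)/def2-SVP in the gas phase was 6.9 kcal/mol too high.

A chemist planning around this step will want the other ways of quoting that same saddle point. Zero-point energy brings a 16.5 kcal/mol barrier in electronic energy with zero-point energy above the minimum at the reactant end of the path at ωB97M-V/def2-TZVP//B3LYP-D3(BJ)/def2-SVP in the gas phase. Enthalpy comes in as a 16.2 kcal/mol barrier in enthalpy above the minimum at the reactant end of the path at ωB97M-V/def2-TZVP//B3LYP-D3(BJ)/def2-SVP in the gas phase. Next comes a 16.5 kcal/mol barrier in free energy (harmonic, 1 atm) above the minimum at the reactant end of the path at ωB97M-V/def2-TZVP//B3LYP-D3(BJ)/def2-SVP in the gas phase. Treating the low modes after Grimme gives a 16.6 kcal/mol barrier in free energy (low modes after Grimme, 1 atm) above the minimum at the reactant end of the path at ωB97M-V/def2-TZVP//B3LYP-D3(BJ)/def2-SVP in the gas phase.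

A standard state is the agreed pressure or concentration of each species at which a free energy is quoted, a pressure for a gas and a concentration for a dissolved substance. Switching to the concentration gives a 16.5 kcal/mol barrier in free energy (harmonic, 1 M) above the minimum at the reactant end of the path at ωB97M-V/def2-TZVP//B3LYP-D3(BJ)/def2-SVP in the gas phase. The low-mode treatment there gives a 16.6 kcal/mol barrier in free energy (low modes after Grimme, 1 M) above the minimum at the reactant end of the path at ωB97M-V/def2-TZVP//B3LYP-D3(BJ)/def2-SVP in the gas phase.

Now for where the step leads. The step has a 10.7 kcal/mol reaction energy in electronic energy between the minima at the two ends of the path at ωB97M-V/def2-TZVP//B3LYP-D3(BJ)/def2-SVP in the gas phase. The geometry level gives a 12.4 kcal/mol reaction energy in electronic energy between the minima at the two ends of the path at B3LYP-D3(BJ)/def2-SVP in the gas phase. The blind forecast of -2.0 kcal/mol for the reaction energy in electronic energy between the minima at the two ends of the path at ωB97M-V/def2-TZVP//B3LYP-D3(BJ)/def2-SVP in the gas phase was 12.7 kcal/mol too low.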